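The forecaster reasoned from one atom in `CC[C:6](C)=[N+:1]=[N-:8].N#CC[C:9]#[CH:5]>>CC[C@:6]1(C)[N:1]=[N:8][CH:5]=[C:9]1CC#N`: the diazo carbon C6 with its two alkyl groups. As drawn, from left to right, this step is a 1,3-dipolar cycloaddition of a diazo compound to an alkyne. Partner A is `CC[C:6](C)=[N+:1]=[N-:8]`, which bears N1, C6 and N8, and partner B is `[CH:5]#[C:9]CC#N`, which bears C5 and C9.

The drawn structures fix the connections. C6 carries an ethyl group and a methyl group and is bonded to N1, and N1 is bonded to the terminal nitrogen N8. In partner B the alkyne runs from C5, which bears a hydrogen, to C9, which bears the cyanomethyl group. Two bonds form, C6-C9 and N8-C5, and they close a five-membered ring made up of C6, N1, N8, C5 and C9. On the product side C6-N1 drops to a single bond, and C9-C5 drops to a double bond within the ring. C6 ends up as a ring carbon with four carbon or nitrogen neighbours, and the cyanomethyl group stays on C9.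

The forecaster reasoned that the alkyl groups on C6 would raise the filled orbital of the dipole and make it a better nucleophile. It reasoned that the cyano group of partner B should slightly lower the empty orbital of the alkyne. The forecaster concluded that donation from the dipole into the alkyne would govern the step. To the forecaster, C6 was the nucleophilic end, and that alone should have drawn C6-C9 in tighter. The forecaster argued that a second effect would work against this. Two substituted ends, C6 and C9, would have to meet on the same bond, and that meeting was expected to hold C6-C9 somewhat longer. The forecaster expected the unencumbered N8-C5 contact to close in more tightly. Both forming distances should then end up similar, with the nitrogen-carbon one slightly the shorter.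

For the height of the barrier, the forecaster reasoned from a parent pairing of a diazo compound and an alkyne. It reasoned that alkyl groups on the dipole would bring that barrier down a little. It argued that pairing two substituted ends would push the barrier back up. It judged this regiochemistry to be the less favored one, and that too should have added to the estimate. For the position of the saddle point, the forecaster reasoned that a highly exothermic step should reach its transition state early, with both forming bonds still long.

Turning to the computed path, the path has a single stage. The path closes on C6-C9 measuring 1.51 Å at the product end of the path, and the saddle point comes with C6-C9 measuring 2.33 Å at the transition state. For the carbon-carbon contact, the forecast of 2.42 Å for C6-C9 was 0.09 Å too long, which counts as a hit. The other new bond ends with N8-C5 measuring 1.43 Å at the product end of the path, and the saddle point has N8-C5 measuring 2.28 Å at the transition state. The forecast of 2.28 Å for N8-C5 was exactly right, which counts as a hit.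

Lengths give one view of the saddle point, and bond orders give another. Here by bond order is meant the Wiberg bond order in the IAO basis, by charge the IAO charge, at B3LYP-D3(BJ)/def2-SVP. In the optimised structure, the bond order of C6-C9 at the transition state, 0.27, and that of N8-C5, 0.27, are about the same. Among the bonds of the reactants, the saddle point has a bond order of 1.29 for C6-N1 at the transition state, a bond order of 2.58 for C9-C5 and a bond order of 2.28 for N1-N8. How far have the new bonds come? C6-C9 stands at 27% of its change in bond order, and N8-C5 stands at 23% of its change in bond order. The two forming bonds have made 25% of their change in bond order on average. The calculation assigns the saddle point a synchronicity of 0.92 at the transition state. On where that point lies along the path, the blind forecast that the transition state would be early holds: the saddle point is early.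

The energies remain. Energies are given in electronic energy at ωB97M-V/def2-TZVP//B3LYP-D3(BJ)/def2-SVP in the gas phase and a barrier is counted from the separated molecules, unless something else is named. The step as a whole comes with a -62.8 kcal/mol reaction energy at ωB97M-V/def2-TZVP//B3LYP-D3(BJ)/def2-SVP in the gas phase, in electronic energy, between the separate, relaxed molecules of the two sides. At the saddle point the two partners each pay for their change of shape, and the electronic distortion energy of partner B at B3LYP-D3(BJ)/def2-SVP in the gas phase, 11.4 kcal/mol, is smaller than that of partner A, 14.6 kcal/mol. Against that cost stands an electronic interaction energy of -17.7 kcal/mol between the two distorted partners at the transition state at B3LYP-D3(BJ)/def2-SVP in the gas phase. Level after level on the same structures (the saddle point and the minima on both sides, from B3LYP-D3(BJ)/def2-SVP), the barrier in electronic energy above the separated molecules in the gas phase reads 8.2 kcal/mol at B3LYP-D3(BJ)/def2-SVP, 15.2 kcal/mol at B3LYP/6-31G(d), 11.0 kcal/mol at M06-2X/6-311+G(d,p), 9.6 kcal/mol at PBE0-D3(BJ)/def2-TZVP and 11.6 kcal/mol at ωB97M-V/def2-TZVP. The blind forecast of 16.0 kcal/mol for the barrier in electronic energy above the separated molecules at ωB97M-V/def2-TZVP//B3LYP-D3(BJ)/def2-SVP in the gas phase was 4.4 kcal/mol too high.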